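What sits at the reacting atoms? In `c1ccc([N+:5](=[CH2:8])[O-:2])cc1` a phenyl ring stands on N5, which also carries O2 and the methylene end C8. In `Br[C:7]#[CH:3]` a bromine stands on C7, and C3 carries a hydrogen. Which bonds must appear to reach `Br[C:7]1=[CH:3][CH2:8][N:5](c2ccccc2)[O:2]1`? C8-C3 and O2-C7 form, and a five-membered ring closes with the bromine on C7. The step drawn here, read from left to right, is a 1,3-dipolar cycloaddition of a nitrone to an alkyne.

What may one expect from the drawing alone? The forecaster reasoned that an alkyne would react more slowly than an alkene because it would pre-distort less easily. The bromine should lower the alkyne's empty orbital, and the phenyl group should raise the barrier modestly by spreading the charge of the nitrone. The forecaster judged that the barrier would lie in the range usual for a small activated alkyne. The forecaster reasoned that two new bonds at the cost of one alkyne pi bond should make the step strongly exothermic. Lost conjugation between nitrone and phenyl ring should temper that slightly.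

Those are expectations, and a number needs a convention first. From here on, unless the sentence names something else, read every energy as electronic energy at ωB97M-V/def2-TZVP on geometries from B3LYP-D3(BJ)/def2-SVP in the gas phase and every barrier as measured from the separated molecules.

So how high is the saddle point? The calculation gives a barrier that comes to 9.2 kcal/mol above the separated molecules, in electronic energy at ωB97M-V/def2-TZVP//B3LYP-D3(BJ)/def2-SVP in the gas phase. The blind forecast of 16.0 kcal/mol for the barrier in electronic energy above the separated molecules at ωB97M-V/def2-TZVP//B3LYP-D3(BJ)/def2-SVP in the gas phase lies 6.8 kcal/mol over the calculated value.

A sceptic asks next whether the separated molecules are the right zero. The two partners also meet in a complex, a minimum at the reactant end of the path. Counted from there, the same saddle point has a barrier that comes to 12.3 kcal/mol above the complex of the two partners, in electronic energy at ωB97M-V/def2-TZVP//B3LYP-D3(BJ)/def2-SVP in the gas phase. How far apart do the two zeros lie? Counted from the complex of the two partners the barrier in electronic energy at B3LYP-D3(BJ)/def2-SVP in the gas phase is 4.2 kcal/mol higher than counted from the separated molecules. Keep basis-set superposition in mind: with a double-zeta basis, partners that sit close use each other's basis functions, so the complex and the saddle point both come out a few kcal/mol too low relative to the separated molecules.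

How much does the number depend on the method, with the structures kept fixed? Level after level on the same structures (the saddle point and the minima on both sides, from B3LYP-D3(BJ)/def2-SVP), the barrier in electronic energy above the separated molecules in the gas phase reads 4.7 kcal/mol at B3LYP-D3(BJ)/def2-SVP, 10.0 kcal/mol at B3LYP/6-31G(d), 6.6 kcal/mol at M06-2X/6-31G(d), 3.7 kcal/mol at PBE0-D3(BJ)/def2-SVP and 9.2 kcal/mol at ωB97M-V/def2-TZVP. Two of those values can be set against the reference. With B3LYP-D3(BJ)/def2-SVP as the reference, B3LYP/6-31G(d)//B3LYP-D3(BJ)/def2-SVP gives a barrier, counted from the separated molecules, that is 5.3 kcal/mol higher, in electronic energy in the gas phase. With B3LYP-D3(BJ)/def2-SVP as the reference, M06-2X/6-31G(d)//B3LYP-D3(BJ)/def2-SVP gives a barrier, counted from the separated molecules, that is 1.9 kcal/mol higher, in electronic energy in the gas phase.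

What do surroundings around the molecules do to the count? Four continuum runs answer that. At B3LYP-D3(BJ)/def2-SVP, in electronic energy, a conductor-like polarizable continuum model of toluene in place of the gas phase raises the barrier, counted from the separated molecules, by 1.1 kcal/mol. At B3LYP-D3(BJ)/def2-SVP, in electronic energy, the SMD (solvation model based on density) continuum model of toluene in place of the gas phase moves the barrier, counted from the separated molecules, by 0.2 kcal/mol: the two values count as about the same. At B3LYP-D3(BJ)/def2-SVP, in electronic energy, a conductor-like polarizable continuum model of acetonitrile in place of the gas phase raises the barrier, counted from the separated molecules, by 1.9 kcal/mol. At B3LYP-D3(BJ)/def2-SVP, in electronic energy, the SMD (solvation model based on density) continuum model of acetonitrile in place of the gas phase moves the barrier, counted from the separated molecules, by 0.3 kcal/mol: the two values count as about the same.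

Where does the step lead? The step has a -58.0 kcal/mol reaction energy between the separate, relaxed molecules of the two sides, in electronic energy at ωB97M-V/def2-TZVP//B3LYP-D3(BJ)/def2-SVP in the gas phase. The blind forecast of -45.0 kcal/mol for the reaction energy in electronic energy between the separate, relaxed molecules of the two sides at ωB97M-V/def2-TZVP//B3LYP-D3(BJ)/def2-SVP in the gas phase lies 13.0 kcal/mol over the calculated value. The path has a -54.9 kcal/mol reaction energy between the minima at the two ends of the path, in electronic energy at ωB97M-V/def2-TZVP//B3LYP-D3(BJ)/def2-SVP in the gas phase. It also shows a -53.5 kcal/mol reaction energy between the minima at the two ends of the path, in electronic energy at B3LYP-D3(BJ)/def2-SVP in the gas phase.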